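`COC(OC)[C:9](=[C:8]=[O:7])[C:6](C)=[O:10].C[C:2]#[CH:4]`

If the dimethoxymethyl group on C9 of this acyl ketene is replaced by a 2-pyridyl group, what happens to the barrier for its reaction with propyne?

Start with what the drawings show. The reaction of the dimethoxymethyl member is `COC(OC)[C:9](=[C:8]=[O:7])[C:6](C)=[O:10].C[C:2]#[CH:4]>>COC(OC)[c:9]1[c:8](=[O:7])[cH:4][c:2](C)[o:10][c:6]1C`, and the other member differs in the group on C9, as `C[C:6](=[O:10])[C:9](=[C:8]=[O:7])c1ccccn1` shows. C9 carries the varied group and is bonded to two other carbons: C8, the ketene carbon, and C6, the acetyl carbonyl carbon, whose oxygen is O10. Propyne brings C4, its terminal carbon, and C2, which bears the methyl group. Two bonds form, O10-C2 and C8-C4. C9 forms no new bond itself, and the varied group therefore stands next to an atom that does. The product has a six-membered ring with one oxygen in it.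

From the structures alone, the forecaster reasoned that the flat 2-pyridyl ring would conjugate with the ketene and the acetyl carbonyl in the free molecule. It reasoned that the transition state would give up part of this conjugation. The forecaster expected that loss to raise the barrier. The forecaster pictured the dimethoxymethyl group as a saturated carbon with no conjugation to give up. It argued that the two acetal oxygens would withdraw density inductively and keep C8 electrophilic. The forecaster concluded that the dimethoxymethyl member should have the lower barrier. It guessed a size for the gap too.

What follows is electronic energy at ωB97M-V/def2-TZVP on geometries from B3LYP-D3(BJ)/def2-SVP in the gas phase wherever nothing else is named, with each barrier counted from the separated molecules. On the order of the two members, the blind forecast that the dimethoxymethyl member would have the lower barrier holds: the barrier in electronic energy above the separated molecules at ωB97M-V/def2-TZVP//B3LYP-D3(BJ)/def2-SVP in the gas phase for the dimethoxymethyl member, 20.8 kcal/mol, is lower than that for the 2-pyridyl member, 23.3 kcal/mol. The blind forecast of 2.0 kcal/mol for the gap by which the dimethoxymethyl member would lie below the other, both barriers taken in electronic energy above the separated molecules at ωB97M-V/def2-TZVP//B3LYP-D3(BJ)/def2-SVP in the gas phase, came out 0.5 kcal/mol too small, which counts as a hit. In the calculation, going from the dimethoxymethyl member to the 2-pyridyl member, the barrier in electronic energy above the separated molecules at ωB97M-V/def2-TZVP//B3LYP-D3(BJ)/def2-SVP in the gas phase of the 2-pyridyl member lies 2.5 kcal/mol above that of the dimethoxymethyl member.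

Now look at each transition state. The changed group stands on C9, beside C8. The bond to look at next is C8-C4, and then O10-C2. By bond order is meant the Wiberg bond order in the IAO basis, at B3LYP-D3(BJ)/def2-SVP. Set side by side, the two members are about the same in the O10-C2 distance, the C8-C4 distance, the share of its change in bond order that O10-C2 has made and the share of its change in bond order that C8-C4 has made, all at the transition state. The transition state is early in both members. Within each member the two new bonds can be compared: at the transition state of the dimethoxymethyl member, O10-C2 is less advanced than C8-C4, and at the transition state of the 2-pyridyl member, C8-C4 is further along than O10-C2.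

Where does each step end? At the ring products, the calculation has this: the reaction energy in electronic energy between the separate, relaxed molecules of the two sides at ωB97M-V/def2-TZVP//B3LYP-D3(BJ)/def2-SVP in the gas phase for the dimethoxymethyl member, -59.5 kcal/mol, is lower than that for the 2-pyridyl member, -56.5 kcal/mol.

One pair of barriers remains to set beside the first: the barrier in electronic energy above the separated molecules at B3LYP-D3(BJ)/def2-SVP in the gas phase for the 2-pyridyl member, 17.3 kcal/mol, is higher than that for the dimethoxymethyl member, 13.7 kcal/mol.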